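On the left of `C[C@H:4]1[CH2:2][C:6](c2ccncc2)=[N:1]1>>C/[CH:4]=[N:1]\[C:6](c1ccncc1)=[CH2:2]`, C4 carries a methyl group, C6 carries a pyridine ring, and the methylene carbon C2 stands between them. N1 closes the ring, bonded to C4 by a single bond and to C6 by a double bond. The ring has four members, three carbons and one nitrogen. On the right, the same methyl group and pyridine ring sit on an open chain.

Which bonds have to change between the two sides? C2-C4 breaks. C2-C6 rises to a double bond, N1-C4 rises to a double bond, and C6-N1 drops to a single bond. C4 keeps its methyl group and C6 keeps its pyridine ring throughout. As drawn, from left to right, this step is a four-electron ring opening of a 1-azetine.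

How high is the saddle point between the ring and the open chain? Energies are given in electronic energy at ωB97M-V/def2-TZVP//B3LYP-D3(BJ)/def2-SVP in the gas phase, unless something else is named, and a barrier is counted from the reactant at its lowest located minimum. For this molecule the calculation gives a barrier in electronic energy above the reactant at its lowest located minimum at ωB97M-V/def2-TZVP//B3LYP-D3(BJ)/def2-SVP in the gas phase that comes to 41.5 kcal/mol.

From where else can the count start? One molecule enters the step, so there are no separated partners to reckon from. The path has a minimum of its own at the reactant end, and that is a starting point in its own right. Counted from there, the ring faces a barrier in electronic energy above the minimum at the reactant end of the path at ωB97M-V/def2-TZVP//B3LYP-D3(BJ)/def2-SVP in the gas phase that comes to 41.5 kcal/mol.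

What does a change in the energy method alone do to the barrier? Keeping the structures of the saddle point and of the minima on both sides as B3LYP-D3(BJ)/def2-SVP gave them, the barrier in electronic energy above the reactant at its lowest located minimum in the gas phase is 38.1 kcal/mol at B3LYP-D3(BJ)/def2-SVP, 39.4 kcal/mol at B3LYP/6-31G(d), 36.8 kcal/mol at B3LYP-D3(BJ)/def2-TZVP, 41.4 kcal/mol at M06-2X/6-311+G(d,p) and 41.5 kcal/mol at ωB97M-V/def2-TZVP. Each of these can be held against the level that produced the geometries. First, in electronic energy in the gas phase, the change from B3LYP-D3(BJ)/def2-SVP to B3LYP/6-31G(d)//B3LYP-D3(BJ)/def2-SVP raises the barrier, counted from the reactant at its lowest located minimum, by 1.3 kcal/mol. Next, in electronic energy in the gas phase, the change from B3LYP-D3(BJ)/def2-SVP to B3LYP-D3(BJ)/def2-TZVP//B3LYP-D3(BJ)/def2-SVP lowers the barrier, counted from the reactant at its lowest located minimum, by 1.3 kcal/mol. Last, in electronic energy in the gas phase, the change from B3LYP-D3(BJ)/def2-SVP to M06-2X/6-311+G(d,p)//B3LYP-D3(BJ)/def2-SVP raises the barrier, counted from the reactant at its lowest located minimum, by 3.3 kcal/mol.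

Where does the path end, measured against the ring it left? The open chain keeps the pyridine ring on C6 and the methyl group on C4. The step has a reaction energy of 0.8 kcal/mol in electronic energy between the minima at the two ends of the path at ωB97M-V/def2-TZVP//B3LYP-D3(BJ)/def2-SVP in the gas phase. The step shows a reaction energy of -3.3 kcal/mol in electronic energy between the minima at the two ends of the path at B3LYP-D3(BJ)/def2-SVP in the gas phase.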